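As a synthetic chemist I start where the forecaster started: with two structures, the list of bonds that change, the level, the medium and the question. The forecaster could see all of that, and it could see no barrier, no length and no charge from the calculation. The step as drawn is `CC(C)[C:9]#[C:1][CH2:6][O:8][S:7]C(C)(C)C>>CC(C)[C:9](=[C:1]=[CH2:6])[S@@:7](C(C)(C)C)=[O:8]`. As drawn, from left to right, this step is a [2,3]-sigmatropic rearrangement of a propargylic sulfenate to an allenyl sulfoxide.

Read the left side from the alkyne. C9 carries the isopropyl group and is triply bonded to C1. C1 is joined to the methylene carbon C6, C6 to O8, and O8 to S7, which carries the tert-butyl group. On the right side C6 is a terminal methylene, C1 is the central carbon of the allene, and C9 holds the isopropyl group and now S7 as well. S7 still holds O8 and the tert-butyl group. So C9-S7 is the new bond and C6-O8 is the bond that is lost. As drawn, C1-C6 rises to a double bond, O8-S7 rises to a double bond, and C9-C1 goes from triple to double. S7, O8, C6, C1 and C9 make up the ring of the transition state.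

What should that cost? The forecaster reasoned that the weak sulfur-oxygen single bond of the sulfenate would give way to a much stronger one in the sulfoxide. It thought the change from alkyne to allene should cost little. The forecaster concluded that the step should release a lot of energy and go readily. The forecaster expected an early transition state because the step should be strongly exergonic. The forecaster pictured C6-O8 only moderately stretched at that point and C9-S7 still long. It guessed a length for each.

Now for the calculation. The setting, unless another is named: free energy (low modes after Grimme, 1 atm), ωB97X-D/def2-SVP//B3LYP-D3(BJ)/def2-SVP, the gas phase, with a barrier measured from the reactant at its lowest located minimum. The climb out of the sulfenate comes out as a 26.9 kcal/mol barrier in free energy (low modes after Grimme, 1 atm) above the reactant at its lowest located minimum at ωB97X-D/def2-SVP//B3LYP-D3(BJ)/def2-SVP in the gas phase. The blind forecast of 19.0 kcal/mol for the barrier in free energy (low modes after Grimme, 1 atm) above the reactant at its lowest located minimum at ωB97X-D/def2-SVP//B3LYP-D3(BJ)/def2-SVP in the gas phase came out 7.9 kcal/mol too low. For the two ends of the step, the calculation gives a reaction energy that comes to 4.4 kcal/mol in free energy (low modes after Grimme, 1 atm) between the reactant and the product, each at its lowest located minimum at ωB97X-D/def2-SVP//B3LYP-D3(BJ)/def2-SVP in the gas phase.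

Next comes the geometry. The bond that breaks starts from C6-O8 measuring 1.43 Å at the reactant end of the path and reaches C6-O8 measuring 1.94 Å at the transition state. The forecast of 2.00 Å for C6-O8 came out 0.06 Å too long, which counts as a hit. On the side of the new bond, the optimised structure has C9-S7 measuring 2.34 Å. The forecast of 2.50 Å for C9-S7 came out 0.16 Å too long. The finished bond stands at C9-S7 measuring 1.85 Å at the product end of the path.

Lengths are one measure, and electrons are another. Bond orders are Wiberg bond orders in the IAO basis and charges are IAO charges, at B3LYP-D3(BJ)/def2-SVP. The two bonds in play carry a C9-S7 bond order of 0.39 at the transition state and a C6-O8 bond order of 0.43. The remaining three bonds of the ring carry a C1-C6 bond order of 1.45, an O8-S7 bond order of 1.14 and a C9-C1 bond order of 2.29.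

Charge moves along the ring too. The oxygen and sulfur pair starts with -0.50 e on O8 at the reactant end of the path and 0.27 e on S7. The same pair goes on to -0.67 e on O8 at the transition state and 0.63 e on S7. The two outer carbons of the ring start with -0.05 e on C6 at the reactant end of the path and -0.04 e on C9. These two carbons go on to -0.15 e on C6 at the transition state and -0.07 e on C9.

How far have the bonds come at the top of the climb? C9-S7 has made 48% of its change in bond order. C6-O8 has made 55% of its change in bond order. The two forming and breaking bonds have made 51% of their change in bond order on average. Along the path the bonds change in one stage. That leaves the look of the transition state: the blind forecast that the transition state would be early does not hold: the transition state is central. The def2-SVP basis is too small for the bonds of oxidised sulfur. For steps of this kind the more reliable ωB97M-V/def2-TZVP puts the barrier about 5 kcal/mol lower than ωB97X-D/def2-SVP does. For steps of this kind ωB97M-V/def2-TZVP puts the reaction energy about 10 kcal/mol lower than ωB97X-D/def2-SVP does, which would make it about -6 kcal/mol in free energy for this step. In free energy the step is therefore downhill, not uphill.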